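`C=CC[N:2]=[N+:3]=[N-:5].COC(=O)OC[C:4]#[CH:8]>>C=CC[n:2]1[n:3][n:5][cH:8][c:4]1COC(=O)OC`

`C=CC[N:2]=[N+:3]=[N-:5].FC(F)(F)OC[C:4]#[CH:8]>>C=CC[n:2]1[n:3][n:5][cH:8][c:4]1COC(F)(F)F`

The pair shown is made of two reactions of a single class: from left to right as drawn, a 1,3-dipolar cycloaddition of an azide to an alkyne each time.

Single change between the two structures: the methoxycarbonyloxy member carries a methoxycarbonyloxy group on the methylene of the alkyne, and the trifluoromethoxy member carries a trifluoromethoxy group in that same spot. Left-hand side, for both members: two separate molecules. One is allyl azide, with the nitrogen chain N2, N3, N5 and N2 on the allyl carbon. The other is a propargyl partner, an alkyne with C4 as its inner carbon and C8 as its terminal carbon, the one with the hydrogen. Right-hand side, for both members: one molecule, a triazole, whose five-membered ring is made of N2, N3, N5, C8 and C4. New on the right are N2-C4 and N5-C8, the two bonds that close the ring. Gone are the C4-C8 triple bond and the formal charges on N3 and N5; C4 and C8 are ring neighbours now. Position of the changed group: not on C4 but on a direct neighbour of it. Its oxygen is bonded to the methylene carbon, and that carbon is bonded to C4. On the left this methylene hangs on the alkyne, on the right on the ring.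

Reaction energies are ranked with their signs, the more negative being the lower, and not ranked at 1.0 kcal/mol or less apart; the same structures, optimised at B3LYP-D3(BJ)/def2-SVP, are used for both kinds of energy, and the harmonic frequencies come from that level; what is compared throughout is the reaction energy at B3LYP-D3(BJ)/def2-SVP in the gas phase; for both members the reaction energy is taken between the separate, relaxed molecules of the two sides, right-hand side less left-hand side; free energy is meant at 298.15 K, with each molecule as an ideal gas at 1 atm; both reactions join two molecules into one; the entropy lost with the free motion of two molecules enters only the free energy, with a plus sign.

In electronic energy the methoxycarbonyloxy member shows a reaction energy of -80.7 kcal/mol, the trifluoromethoxy member one of -79.4 kcal/mol, so that the methoxycarbonyloxy member lies 1.3 kcal/mol lower.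

In free energy, -60.0 kcal/mol is computed as the reaction energy of the methoxycarbonyloxy member, -60.1 kcal/mol as that of the trifluoromethoxy member; with a difference of 0.1 kcal/mol no lower member is named.

The difference, the trifluoromethoxy member's reaction energy less the methoxycarbonyloxy member's, is what a formal exchange would cost or give: the trifluoromethoxy member's reaction forwards together with the methoxycarbonyloxy member's backwards.

Between electronic energy and free energy the shifts in reaction energy are +20.7 kcal/mol for the methoxycarbonyloxy member, +19.3 kcal/mol for the trifluoromethoxy member: the difference goes from +1.3 kcal/mol to -0.1 kcal/mol, a change of 1.4 kcal/mol.

In this class, where 420 pairs of 327 reactions are counted, by size, reaction energies shift by 18.2 kcal/mol in the median and differences change by 0.4 kcal/mol; eight in ten differences change by no more than 0.8 kcal/mol; a lower member can be named in electronic energy in 264 pairs: in free energy the same member is lower in 225, the other in none, and the call is too close in 39; this pair is part of that count.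

Looking ahead to the next pair of this class, estimate the difference in free energy by the one in electronic energy; eight times out of ten the two lie within 0.8 kcal/mol; the ranking is kept in 225 of 264 ranked pairs; for a single reaction energy the median shift is 18.2 kcal/mol, two times the difference's 0.4 kcal/mol or more; agreement between the two settings is counted; the accuracy of the harmonic treatment is a separate matter.

For this pair the rule is off by 1.4 kcal/mol, a miss outside the 0.8 kcal/mol that covers eight pairs in ten; the methoxycarbonyloxy member lies lower in electronic energy, while in free energy no lower member can be named.

How often such an estimate holds was counted on some computed cases of the class; for further cases it may hold less often.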